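`N#CC[N:6]=[N+:7]=[N-:8].CN(C)C(=O)[CH:9]=[C:5](C)C`

Start with the ring: five atoms, N6, N7, N8, C5 and C9, in `N#CC[N:6]=[N+:7]=[N-:8].CN(C)C(=O)[CH:9]=[C:5](C)C>>CN(C)C(=O)[C@H:9]1[N:6](CC#N)[N:7]=[N:8][C:5]1(C)C`. As drawn, from left to right, this step is a 1,3-dipolar cycloaddition of an azide to an alkene. Partner A is `N#CC[N:6]=[N+:7]=[N-:8]`, which bears N6, N7 and N8, and partner B is `C[C:5](C)=[CH:9]C(=O)N(C)C`, which bears C5 and C9.

Reading the drawing. Two bonds form, N6-C9 and N8-C5, and they join the open chain of three nitrogens to the two alkene carbons. Nothing breaks as drawn. C9-C5 drops to a single bond. N6-N7 drops to a single bond too. N7-N8 is drawn double on both sides. The formal plus on N7 and the formal minus on N8 are gone in the product. Neighbours: N6 carries a methylene, and the cyano group sits on that methylene. C9 carries one hydrogen and the carbonyl of the dimethylamide group. C5 carries two methyl groups.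

Open questions. Do the bonds change in one go or through an intermediate? How long are the new bonds at the saddle point, and how far has each come? Which partner gives electrons? What does bending each partner cost? How high is the barrier, and where does the step end?

Path: along the path the bonds change in one stage. At the saddle point the carbonyl group on C9 is s-cis, with its oxygen on the same side of its bond to C9 as the double bond C9-C5. The optimised structure has N6-C9 at 2.18 Å and N8-C5 at 2.07 Å at the transition state. The finished ring has an N6-C9 distance of 1.46 Å at the product end of the path and an N8-C5 distance of 1.50 Å.

How far along is that? Bond orders are Wiberg bond orders in the IAO basis and charges are IAO charges, at B3LYP-D3(BJ)/def2-SVP. In the calculation, the bond order of N8-C5 at the transition state, 0.38, is larger than that of N6-C9, 0.32. The drawn multiple bonds of the ring atoms stand at a bond order of 1.40 for N6-N7 at the transition state, a bond order of 1.42 for C9-C5 and a bond order of 2.09 for N7-N8. N6-C9 has made 33% of its change in bond order, and N8-C5 has made 40% of its change in bond order. The two forming bonds have made 36% of their change in bond order on average, and the saddle point is early.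

Now the energies. Unless something else is named, barriers are counted from the separated molecules and given in free energy (low modes after Grimme, 1 atm), in the gas phase, at PBE0-D3(BJ)/def2-TZVP//B3LYP-D3(BJ)/def2-SVP. Which partner gives electrons? Among the frontier orbitals, the gap from the HOMO of partner B to the LUMO of partner A at B3LYP-D3(BJ)/def2-SVP, 4.8 eV, is smaller than the gap from the HOMO of partner A to the LUMO of partner B at B3LYP-D3(BJ)/def2-SVP, 7.2 eV.

And the cost of bending? The 25.5 kcal/mol of electronic energy to distort partner A, the 10.3 kcal/mol of electronic energy to distort partner B and the electronic interaction energy of -27.3 kcal/mol between them add up to the barrier of 8.5 kcal/mol in electronic energy above the separated molecules at B3LYP-D3(BJ)/def2-SVP in the gas phase.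

How high is the free-energy barrier? The step has a barrier that comes to 30.0 kcal/mol in free energy (low modes after Grimme, 1 atm) above the separated molecules at PBE0-D3(BJ)/def2-TZVP//B3LYP-D3(BJ)/def2-SVP in the gas phase.

Where does it end? The two sides are separated by a -13.6 kcal/mol reaction energy in free energy (low modes after Grimme, 1 atm) between the separate, relaxed molecules of the two sides at PBE0-D3(BJ)/def2-TZVP//B3LYP-D3(BJ)/def2-SVP in the gas phase.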